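`C[CH:6]=[N+:2]=[N-:1].CC[C:7]#[C:9]C(=O)OC`

On seeing the two structures, the forecaster thought of the diazo compound as a three-atom dipole. I start there and read what is drawn. One molecule has a methyl group and a hydrogen on C6. C6 is joined to N2, and N2 is joined to the terminal N1. The other molecule has a triple bond between C7 and C9, with an ethyl group on C7 and an ester group on C9. In the product C6-C7 is a new bond and N1-C9 is a new bond. C6-N2 drops to a single bond, and C7-C9 drops to a double bond. The product is a ring of five atoms.

The step drawn here, read from left to right, is a 1,3-dipolar cycloaddition of a diazo compound to an alkyne. Partner A is `C[CH:6]=[N+:2]=[N-:1]`, which bears N1, N2 and C6, and partner B is `CC[C:7]#[C:9]C(=O)OC`, which bears C7 and C9.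

Now I follow the forecast, one step at a time. The forecaster reasoned that the ester group on C9 would pull electron density out of the triple bond, but it mistook C9 for the electrophilic end, which in this alkyne is the far carbon, C7. It reasoned that C6 would be the nucleophilic end of the dipole, with the methyl group adding to its donor character. The forecaster concluded that donation from the dipole into the alkyne and its ester should be the main interaction. From that it expected C6-C7 to be clearly further along than N1-C9 at the saddle point. It expected C6-C7 to be the shorter of the two, and it expected N1-C9 to stay the longer.

On the barrier, the forecaster judged that the ethyl group on C7 would resist the bond forming there and raise the climb. It argued that the methyl group on C6 would lower the climb slightly. The forecaster guessed a barrier from those two effects. Last, the forecaster expected a strongly exothermic step, so the transition state should lie early, with both new bonds still long.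

How high is the climb? Barriers are counted from the complex of the two partners; unless something else is named they are given in electronic energy, in the gas phase, at ωB97M-V/def2-TZVP//B3LYP-D3(BJ)/def2-SVP. I want several levels side by side, so I take them in turn: on the geometries optimised at B3LYP-D3(BJ)/def2-SVP, the saddle point's and those of the minima on both sides, the barrier in electronic energy above the complex of the two partners in the gas phase comes to 15.2 kcal/mol at B3LYP-D3(BJ)/def2-SVP, 15.6 kcal/mol at B3LYP/6-31G(d), 14.9 kcal/mol at B3LYP-D3(BJ)/def2-TZVP, 17.5 kcal/mol at ωB97X-D/def2-TZVP and 16.1 kcal/mol at ωB97M-V/def2-TZVP. The blind forecast of 13.5 kcal/mol for the barrier in electronic energy above the complex of the two partners at ωB97M-V/def2-TZVP//B3LYP-D3(BJ)/def2-SVP in the gas phase lies 2.6 kcal/mol under the calculated value.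

Across the whole step the calculation arrives at a reaction energy in electronic energy between the minima at the two ends of the path at ωB97M-V/def2-TZVP//B3LYP-D3(BJ)/def2-SVP in the gas phase that comes to -56.3 kcal/mol.

What goes into the climb? Distorting each partner into its saddle-point shape costs energy. The electronic distortion energy of partner A at B3LYP-D3(BJ)/def2-SVP in the gas phase, 13.6 kcal/mol, is larger than that of partner B, 10.1 kcal/mol. Against that comes an electronic interaction energy of -15.4 kcal/mol between the two distorted partners at the transition state at B3LYP-D3(BJ)/def2-SVP in the gas phase.

Now the geometry of the saddle point. The optimised structure has a C6-C7 distance of 2.19 Å at the transition state. The forecast of 2.20 Å for C6-C7 is 0.01 Å longer than the calculated value and counts as a hit. On the nitrogen side I find an N1-C9 distance of 2.46 Å. The forecast of 2.50 Å for N1-C9 is 0.04 Å longer than the calculated value and counts as a hit. For scale, the finished ring has a C6-C7 distance of 1.50 Å at the product end of the path and an N1-C9 distance of 1.43 Å.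

Next I ask what the two partners offer each other. Partner A brings the HOMO of partner A at -5.7 eV at B3LYP-D3(BJ)/def2-SVP, and partner B brings the LUMO of partner B at -1.0 eV at B3LYP-D3(BJ)/def2-SVP. The gap from the HOMO of partner A to the LUMO of partner B at B3LYP-D3(BJ)/def2-SVP, 4.7 eV, is smaller than the gap from the HOMO of partner B to the LUMO of partner A at B3LYP-D3(BJ)/def2-SVP, 6.2 eV.

Charge is the next thing I check. By bond order is meant the Wiberg bond order in the IAO basis, by charge the IAO charge, at B3LYP-D3(BJ)/def2-SVP. Partner A has given up 0.18 e of charge at the transition state, and partner B has taken up 0.18 e of charge at the transition state.

Now the bonds themselves. The bond order of C6-C7 at the transition state, 0.33, is larger than that of N1-C9, 0.19. The bonds that the partners bring with them appear in the calculation with a bond order of 1.28 for C6-N2 at the transition state, a bond order of 2.45 for C7-C9 and a bond order of 2.34 for N2-N1.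

What shape does the change take along the path? Along the path the bonds change in one stage. Along the path C6-C7 changes before N1-C9. The computed saddle point carries a synchronicity of 0.69 at the transition state.

How far has each new bond come? C6-C7 has made 32% of its change in bond order at the transition state, and N1-C9 has made 17% of its change in bond order. The two forming bonds have made 25% of their change in bond order on average. The blind forecast that the transition state would be early holds: this is an early transition state.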